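A: Here is the structure. `s1c2c(cc(cc2)[N+]([O-])=O)[c:3]([NH:8][C:6](=[O:2])[c:1]2c(ccn(c2)C)=[O:7])[n:4]1`

B: Begin at the nitro group on the benzene ring. That ring is fused to a second ring holding sulfur, N4 and C3. From C3 the chain passes to N8, which carries H8, and then to C6, which carries O2. C6 joins C1 of the pyridone ring, whose ring nitrogen bears a methyl group. The ring carbon beside C1 carries O7.

A: The moving part is C6-N8. The step is a rotation around the carbon-nitrogen bond of an N-aryl amide.

B: In the form it leaves H8 stands on the side of O2, and in the form it reaches C3 does.

A: The source of the geometries and energies is the neural network potential OrbMol v2. Before those results comes the forecast, made from the drawing, the kind of step and a note on the starting form, with no number in view.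

B: The forecaster read the start as the unusual amide geometry, with the two ring systems crowded together and H8 unable to reach any acceptor. It took the end as the usual arrangement, where H8 can reach O7 and complete a hydrogen-bonded ring with C1, C6 and N8 in the chain. It judged that bond strong, for the nitro-bearing ring makes the hydrogen on N8 acidic, the pyridone oxygen is a rich acceptor, and the gas phase leaves the pair unscreened. Adding the amide preference and the relief of crowding, it placed the end well below the start, with the hydrogen bond as the main term. It reasoned that the electron-poor ring competes for the nitrogen lone pair and weakens the amide resonance, and that the start is already strained. Taking a rotation barrier from the stable form and subtracting the energy released, it arrived at a moderate barrier. At the saddle it pictured the resonance lost and N8 pyramidalised, with C6-N8 stretched toward a single bond.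

A: Gas-phase electronic energy is meant, measured from the starting form, save where noted. The computation returns a saddle point 8.4 kcal/mol above the start in electronic energy. The barrier belongs to a single initial conformer.

B: On the barrier in electronic energy the forecaster said 10.5 kcal/mol, which is 2.1 kcal/mol too high. The step also carries a free energy barrier of 8.8 kcal/mol at 298 K and one atmosphere (low modes after Grimme) and a barrier of 15.1 kcal/mol in electronic energy for the way back.

A: Where does the step end up? Counted from the start, the final form is 6.7 kcal/mol lower in electronic energy. The free energy of the step at 298 K comes to -5.9 kcal/mol. The guess for end minus start in electronic energy, -11.0 kcal/mol, came out 4.3 kcal/mol too low.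

B: Where does H8 go? The distance H8···O7 passes from 3.8 Å in the form it leaves to 2.4 Å at the saddle and to 1.7 Å in the form it reaches.

A: What happens at the axis itself? C6-N8 is 1.45 Å in the transition structure, against 1.38 Å in the form it leaves and 1.37 Å in the form it reaches. The guess for the axis at the saddle point, 1.44 Å, lay 0.01 Å too short.

B: And the atoms around it? The sum of the three bond angles at N8 goes from 358° in the form it leaves to about 335° at the transition state and to 360° in the form it reaches. In the form it leaves C6-O2 is 1.22 Å, at the saddle point 1.20 Å, in the form it reaches 1.21 Å.

A: Now follow the two groups on N8. The torsion angle O2-C6-N8-H8 reads 109° in the transition structure, against about 5° in the form it leaves and about 180° in the form it reaches. The torsion angle O2-C6-N8-C3 passes from about -160° through -125° at the transition state to about 0°. At the transition state both groups on N8 lean away from O2, one on each face of the carbonyl plane. Only one of the two ways over the top was followed.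

B: Does anything else move? A turn about C1-C6 comes with the motion. C6-C1 goes from 1.49 Å in the form it leaves to 1.49 Å at the saddle point and to 1.50 Å in the form it reaches. The group joined through N8-C3 turns as well. In the form it leaves the departure from flat about N8-C3 is about 40°, at the saddle point about 25°, in the form it reaches about 0°.

A: One last note on the source of these figures. OrbMol v2 aims to copy ωB97M-V/def2-TZVPD.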